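`CC(C)(C)[C:5](/[CH:9]=[C:8](/C)[O:4][CH:1]=O)=[O:2]`

How high is the barrier of this step, and how much does the number depend on the level of theory?

Start with what stands on the reacting atoms. C5 carries a tert-butyl group and the carbonyl oxygen O2. C8 carries a methyl group and the oxygen O4, C9 links C5 and C8 and bears one hydrogen, and O4 carries C1, the carbon of a formyl group. Drawn with its labels, the step is `CC(C)(C)[C:5](/[CH:9]=[C:8](/C)[O:4][CH:1]=O)=[O:2]>>CC(C)(C)/[C:5](=[CH:9]/[C:8](C)=[O:4])[O:2][CH:1]=O`. The step drawn here, read from left to right, is a 1,5-shift of an acyl group between the two oxygens of an enol ester of a 1,3-dicarbonyl compound.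

Now follow the atoms. O2-C1 forms and O4-C1 breaks, so the formyl group passes from one oxygen to the other. C5-C9 rises to a double bond and C8-O4 rises to a double bond. O2-C5 drops to a single bond and C9-C8 drops to a single bond. In the product, O2 on C5 holds the formyl group, and C8 with its methyl group is a ketone carbon.

The saddle point and the minima on both sides were optimised at B3LYP-D3(BJ)/def2-SVP, and every other level here is a single point on those structures. Two questions stay open. How high does the saddle point stand above the reactant at each level? And how do the two sides of the step compare in energy? Unless something else is named, an energy here is an electronic energy at B3LYP-D3(BJ)/def2-SVP in the gas phase, and a barrier is counted from the reactant at its lowest located minimum. For the barrier, keeping the structures of the saddle point and of the minima on both sides as B3LYP-D3(BJ)/def2-SVP gave them, the barrier in electronic energy above the reactant at its lowest located minimum in the gas phase is 10.4 kcal/mol at B3LYP-D3(BJ)/def2-SVP, 9.9 kcal/mol at B3LYP/6-31G(d), 10.2 kcal/mol at B3LYP-D3(BJ)/def2-TZVP, 12.0 kcal/mol at ωB97X-D/6-311+G(d,p), 12.3 kcal/mol at ωB97X-D/def2-SVP and 12.1 kcal/mol at ωB97X-D/def2-TZVP.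

Now the two sides of the step. The geometry's own level gives a -0.4 kcal/mol reaction energy in electronic energy between the separate, relaxed molecules of the two sides at B3LYP-D3(BJ)/def2-SVP in the gas phase. Next in the same order comes a 0.1 kcal/mol reaction energy in electronic energy between the separate, relaxed molecules of the two sides at B3LYP/6-31G(d)//B3LYP-D3(BJ)/def2-SVP in the gas phase, and then a -0.3 kcal/mol reaction energy in electronic energy between the separate, relaxed molecules of the two sides at B3LYP-D3(BJ)/def2-TZVP//B3LYP-D3(BJ)/def2-SVP in the gas phase. The next entries are a -0.5 kcal/mol reaction energy in electronic energy between the separate, relaxed molecules of the two sides at ωB97X-D/6-311+G(d,p)//B3LYP-D3(BJ)/def2-SVP in the gas phase and a -0.3 kcal/mol reaction energy in electronic energy between the separate, relaxed molecules of the two sides at ωB97X-D/def2-SVP//B3LYP-D3(BJ)/def2-SVP in the gas phase. The last is a -0.4 kcal/mol reaction energy in electronic energy between the separate, relaxed molecules of the two sides at ωB97X-D/def2-TZVP//B3LYP-D3(BJ)/def2-SVP in the gas phase.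

Each barrier can now be set against the geometry's own level, with the levels taken in the same order. In electronic energy in the gas phase, the change from B3LYP-D3(BJ)/def2-SVP to B3LYP/6-31G(d)//B3LYP-D3(BJ)/def2-SVP moves the barrier, counted from the reactant at its lowest located minimum, by 0.6 kcal/mol, which counts as about the same. Next, in electronic energy in the gas phase, the change from B3LYP-D3(BJ)/def2-SVP to B3LYP-D3(BJ)/def2-TZVP//B3LYP-D3(BJ)/def2-SVP moves the barrier, counted from the reactant at its lowest located minimum, by 0.2 kcal/mol, which counts as about the same. Then, in electronic energy in the gas phase, the change from B3LYP-D3(BJ)/def2-SVP to ωB97X-D/6-311+G(d,p)//B3LYP-D3(BJ)/def2-SVP raises the barrier, counted from the reactant at its lowest located minimum, by 1.6 kcal/mol. Next in line, in electronic energy in the gas phase, the change from B3LYP-D3(BJ)/def2-SVP to ωB97X-D/def2-SVP//B3LYP-D3(BJ)/def2-SVP raises the barrier, counted from the reactant at its lowest located minimum, by 1.9 kcal/mol. Finally, in electronic energy in the gas phase, the change from B3LYP-D3(BJ)/def2-SVP to ωB97X-D/def2-TZVP//B3LYP-D3(BJ)/def2-SVP raises the barrier, counted from the reactant at its lowest located minimum, by 1.6 kcal/mol.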